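The bonds to be made and broken are named by the atom labels of the reaction as drawn: `N#C[C:8]#[N+:2][O-:1].CC[C:9]#[C:6]C(=O)OC>>CC[c:9]1[c:8](C#N)[n:2][o:1][c:6]1C(=O)OC`. The step drawn here, read from left to right, is a 1,3-dipolar cycloaddition of a nitrile oxide to an alkyne. Two bonds form, C8-C9 and O1-C6, and each of them joins one molecule to the other. The drawing marks no bond as broken. C8-N2 is drawn as a triple bond in the nitrile oxide and C9-C6 as a triple bond in the alkyne, and each of these stands as a bond of the new ring in the product. N2-O1 is drawn as a single bond on both sides of the arrow.

In the nitrile oxide, O1 carries the formal negative charge and N2 the formal positive charge. C8, triple-bonded to N2, carries a cyano group as its one substituent. The chain of O1, N2 and C8 is the reacting part of this molecule, and its two ends, O1 and C8, are the atoms that receive new bonds.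

The alkyne has its triple bond between C9 and C6. C9 bears an ethyl group, and C6 bears a methyl ester group, attached through the carbonyl carbon. The two alkyne carbons differ in what they bear, and two orientations of the pair can be drawn. The one drawn here joins the cyano-bearing C8 to the ethyl-bearing C9, and O1 to the ester-bearing C6.

At the saddle point the reacting atoms O1, N2, C8, C9 and C6 form a ring of five atoms. The product is an isoxazole, a neutral ring in which the cyano, ethyl and ester groups stand on the ring carbons C8, C9 and C6, while N2 and O1 bear no substituent.

Counted from the separated molecules; in this class two molecules meet at the saddle point; all at B3LYP-D3(BJ)/def2-SVP, geometries and harmonic frequencies too, as ideal gases at 298.15 K and 1 atm each. From electronic to Gibbs free energy a barrier adds three changes: zero-point energy, thermal enthalpy, and entropy times minus the temperature. The barrier goes from 11.3 kcal/mol in electronic energy to 22.6 kcal/mol in free energy: by +11.3 kcal/mol. The entropy term alone comes to +11.7 kcal/mol: at the saddle point two molecules move as one unit, and free motion has turned into vibration. Four in five of 118 counted reactions of the class show a correction from +11.8 kcal/mol to +15.2 kcal/mol, median +13.4 kcal/mol; here it lies under that range. For a further reaction of the class: its electronic barrier plus 13.4 kcal/mol, margin 1.8 kcal/mol: enough in at least four of five counted reactions. For this reaction the sum is 24.7 kcal/mol, the computed barrier 22.6 kcal/mol: a gap of 2.1 kcal/mol, outside the margin.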